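Which bonds does the step `Fc1ccccc1C[S:8][O:5][CH2:1][C:3]#[CH:2]>>Fc1ccccc1C[S@@:8]([CH:2]=[C:3]=[CH2:1])=[O:5]` make and break, and what margin does it leave for a further step of its class?

C2-S8 has to be made and C1-O5 has to be broken. The step drawn here, read from left to right, is a [2,3]-sigmatropic rearrangement of a propargylic sulfenate to an allenyl sulfoxide.

The reactant is a sulfenate ester. Its divalent sulfur S8 is bonded to O5 and to the benzylic carbon of an ortho-fluorobenzyl group, and O5 is bonded to C1. C1 bears two hydrogens and is singly bonded to C3, and C3 shares a triple bond with C2, which bears one hydrogen. S8, O5, C1, C3 and C2 make an unbranched chain of five atoms, so C2-S8 joins its two ends.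

The product is a sulfoxide, with S8 bonded to O5, to the same benzylic carbon and to C2. O5-S8 rises to a double bond, and the drawing gives S8 a defined configuration. C2-C3 drops from a triple to a double bond and C3-C1 rises to a double bond. These two double bonds make the allenyl group, which is attached to sulfur through C2 and has C1 as its methylene end.

A reaction energy is the difference between the reactant and the product, each at its lowest located minimum; both levels are run on one set of geometries, from B3LYP-D3(BJ)/def2-SVP; the comparison is of electronic energies in the gas phase. This step's reaction energy reads 1.4 kcal/mol at B3LYP-D3(BJ)/def2-SVP and -5.6 kcal/mol at ωB97M-V/def2-TZVP; the shift is -7.0 kcal/mol; the two levels give the reaction energy opposite signs. Over 89 counted steps of this class, the same change of level shifts the reaction energy by -7.8 kcal/mol in the median, by -9.2 kcal/mol to -6.7 kcal/mol in eight of ten; this step is among those counted and lies inside that span. For a further step of this class, the estimate of the reaction energy at ωB97M-V/def2-TZVP is the value at B3LYP-D3(BJ)/def2-SVP less 7.8 kcal/mol, with a margin of 1.4 kcal/mol (how far the span above reaches from its median); it is the shift's spread that the margin measures: how near either level comes to the true value is another matter. Applied to this step, the rule turns 1.4 kcal/mol into -6.4 kcal/mol (less 7.8 kcal/mol); at ωB97M-V/def2-TZVP the calculation gives -5.6 kcal/mol, 0.8 kcal/mol away, inside the margin.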